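`CCC(=O)[C:4]1=[C:7](F)[C:9](=[O:8])[C:10](=[O:3])[O:5]1`

The five-membered ring of the reactant holds one oxygen, O5, and four carbons, C4, C7, C9 and C10. C10 is a carbonyl carbon: it carries O3 and is bonded to the ring oxygen O5 on one side and to C9 on the other. C9 is a second carbonyl carbon, carrying O8, so the two carbonyl groups stand side by side in the ring. C7 is the ring carbon that bears fluorine. C4, joined to C7 by the ring double bond, bears the propanoyl group and is also bonded to O5. The step as drawn is `CCC(=O)[C:4]1=[C:7](F)[C:9](=[O:8])[C:10](=[O:3])[O:5]1>>CCC(=O)[C:4]([C:7](F)=[C:9]=[O:8])=[O:5].[C-:10]#[O+:3]`. The step drawn here, read from left to right, is a loss of carbon monoxide from a furan-2,3-dione to an alpha-oxoketene.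

Two bonds break, O5-C10 and C10-C9, and these are the two bonds that hold C10 in the ring. C10 departs with O3 as carbon monoxide, with C10-O3 rising to a triple bond, and the remaining chain is open. O5 stays on C4, and O5-C4 rises to a double bond, a new ketone carbonyl beside the propanoyl group. C7-C4 drops to a single bond. C9-C7 rises to a double bond, which gives the ketene unit that carries fluorine on C7.

The saddle point and the minima on both sides were optimised at B3LYP-D3(BJ)/def2-SVP in the gas phase. Every other level named here is a single point on those geometries. How high is the barrier of this step, how high do the products lie, and how far do these numbers differ from level to level?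

Unless something else is named, an energy here is an electronic energy at B3LYP-D3(BJ)/def2-SVP in the gas phase and a barrier is counted from the reactant at its lowest located minimum. The geometry's own level assigns the step a barrier that comes to 33.0 kcal/mol above the reactant at its lowest located minimum, in electronic energy at B3LYP-D3(BJ)/def2-SVP in the gas phase. One single point yields a barrier that comes to 33.2 kcal/mol above the reactant at its lowest located minimum, in electronic energy at B3LYP/def2-SVP//B3LYP-D3(BJ)/def2-SVP in the gas phase. Next comes a barrier that comes to 35.5 kcal/mol above the reactant at its lowest located minimum, in electronic energy at M06-2X/6-31G(d)//B3LYP-D3(BJ)/def2-SVP in the gas phase. A third level returns a barrier that comes to 31.7 kcal/mol above the reactant at its lowest located minimum, in electronic energy at ωB97M-V/def2-TZVP//B3LYP-D3(BJ)/def2-SVP in the gas phase. The remaining single point has a barrier that comes to 33.7 kcal/mol above the reactant at its lowest located minimum, in electronic energy at ωB97X-D/def2-TZVP//B3LYP-D3(BJ)/def2-SVP in the gas phase.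

Now the two sides of the step, the ring `CCC(=O)C1=C(F)C(=O)C(=O)O1` on the left and the pair `CCC(=O)C(=O)C(F)=C=O` and `[C-]#[O+]` on the right. The geometry's own level assigns them a reaction energy of 22.0 kcal/mol between the separate, relaxed molecules of the two sides, in electronic energy at B3LYP-D3(BJ)/def2-SVP in the gas phase. The single points follow in the same order, opening with a reaction energy of 19.5 kcal/mol between the separate, relaxed molecules of the two sides, in electronic energy at B3LYP/def2-SVP//B3LYP-D3(BJ)/def2-SVP in the gas phase. Next comes a reaction energy of 22.2 kcal/mol between the separate, relaxed molecules of the two sides, in electronic energy at M06-2X/6-31G(d)//B3LYP-D3(BJ)/def2-SVP in the gas phase. The third entry is a reaction energy of 15.2 kcal/mol between the separate, relaxed molecules of the two sides, in electronic energy at ωB97M-V/def2-TZVP//B3LYP-D3(BJ)/def2-SVP in the gas phase. The series closes with a reaction energy of 17.4 kcal/mol between the separate, relaxed molecules of the two sides, in electronic energy at ωB97X-D/def2-TZVP//B3LYP-D3(BJ)/def2-SVP in the gas phase.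

The barriers can now be set beside the one from the geometry's own level, in the same order. To open the series, with B3LYP-D3(BJ)/def2-SVP as the reference, B3LYP/def2-SVP//B3LYP-D3(BJ)/def2-SVP moves the barrier, counted from the reactant at its lowest located minimum, by no more than 0.2 kcal/mol, in electronic energy in the gas phase: the two values count as about the same. Next, with B3LYP-D3(BJ)/def2-SVP as the reference, M06-2X/6-31G(d)//B3LYP-D3(BJ)/def2-SVP gives a barrier, counted from the reactant at its lowest located minimum, that is 2.5 kcal/mol higher, in electronic energy in the gas phase. For the third single point, with B3LYP-D3(BJ)/def2-SVP as the reference, ωB97M-V/def2-TZVP//B3LYP-D3(BJ)/def2-SVP gives a barrier, counted from the reactant at its lowest located minimum, that is 1.3 kcal/mol lower, in electronic energy in the gas phase. And for the fourth, with B3LYP-D3(BJ)/def2-SVP as the reference, ωB97X-D/def2-TZVP//B3LYP-D3(BJ)/def2-SVP moves the barrier, counted from the reactant at its lowest located minimum, by no more than 0.7 kcal/mol, in electronic energy in the gas phase: the two values count as about the same.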